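Which bonds have to be made and which broken in `C[S@@:7]([CH2:4][C:6](c1ccccc1)=[CH2:3])=[O:5]>>C[S:7][O:5][CH2:3][C:6](c1ccccc1)=[CH2:4]`? C3-O5 forms, and it ties the oxygen to the methylene carbon at the end of the double bond. C4-S7 breaks, and it parts the sulfur from the other methylene carbon. Between those two carbons stands C6, which carries the phenyl ring: C3-C6 drops to a single bond and C6-C4 rises to a double bond. S7-O5 drops to a single bond, and the methyl group stays on the sulfur. As drawn, from left to right, this step is a [2,3]-sigmatropic rearrangement of an allylic sulfoxide or selenoxide (the Mislow-Evans type).

What has to be known before any barrier can be trusted? First, where the geometries come from. The saddle point and the minima on both sides were optimised at B3LYP-D3(BJ)/def2-SVP, and at the saddle point the reacting atoms form a ring of five atoms. Every other level here is a single point on those geometries. Two questions stay open. How high is the barrier at each level? And how far apart do the levels put it? The setting, unless another is named: electronic energy, B3LYP-D3(BJ)/def2-SVP, the gas phase, with a barrier measured from the reactant at its lowest located minimum.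

Start with the level of the geometries, which yields a barrier that comes to 13.6 kcal/mol in electronic energy above the reactant at its lowest located minimum at B3LYP-D3(BJ)/def2-SVP in the gas phase. Is that number tied to the level? Exchange the functional, keep the basis set, and the calculation arrives at a barrier that comes to 19.9 kcal/mol in electronic energy above the reactant at its lowest located minimum at ωB97X-D/def2-SVP//B3LYP-D3(BJ)/def2-SVP in the gas phase. Keep that functional, change the basis set, and there stands a barrier that comes to 22.4 kcal/mol in electronic energy above the reactant at its lowest located minimum at ωB97X-D/6-311+G(d,p)//B3LYP-D3(BJ)/def2-SVP in the gas phase.

The product end of the path needs its own check. The level of the geometries yields a reaction energy that comes to -9.4 kcal/mol in electronic energy between the reactant and the product, each at its lowest located minimum at B3LYP-D3(BJ)/def2-SVP in the gas phase. Exchanging the functional brings a reaction energy that comes to -10.1 kcal/mol in electronic energy between the reactant and the product, each at its lowest located minimum at ωB97X-D/def2-SVP//B3LYP-D3(BJ)/def2-SVP in the gas phase. Changing the basis set as well brings a reaction energy that comes to -4.8 kcal/mol in electronic energy between the reactant and the product, each at its lowest located minimum at ωB97X-D/6-311+G(d,p)//B3LYP-D3(BJ)/def2-SVP in the gas phase.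

Back to the barrier, and to the second question: what separates each single-point level from the level of the geometries? Taking the levels in the same order, from B3LYP-D3(BJ)/def2-SVP to ωB97X-D/def2-SVP//B3LYP-D3(BJ)/def2-SVP the barrier, counted from the reactant at its lowest located minimum, rises by 6.3 kcal/mol; both barriers are in electronic energy in the gas phase. For the remaining level, from B3LYP-D3(BJ)/def2-SVP to ωB97X-D/6-311+G(d,p)//B3LYP-D3(BJ)/def2-SVP the barrier, counted from the reactant at its lowest located minimum, rises by 8.8 kcal/mol; both barriers are in electronic energy in the gas phase. Outside that comparison, for steps of this kind the more reliable ωB97M-V/def2-TZVP puts the reaction energy about 7 kcal/mol higher than ωB97X-D/6-311+G(d,p) does, which would make it about +2 kcal/mol for this step. In electronic energy the step is therefore uphill, not downhill. ωB97M-V/def2-TZVP also gives this step a barrier of 26.3 kcal/mol. By experiment, the equilibrium between an allylic sulfoxide and its sulfenate usually lies on the side of the sulfoxide.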